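Which bonds change in the step `[H]/N=[C:3](/[NH:7]N)[C:5](C)(C)C>>C[CH:5](C)C.N=[C:3]=[N:7]N`, and where does the barrier of this step stand among the steps of its class?

The reactant `[H]/N=[C:3](/[NH:7]N)[C:5](C)(C)C` is built around C3, which carries three groups. A tert-butyl group is joined to C3 through its quaternary carbon C5, and C5 bears three methyl groups and, as drawn, no hydrogen. An imine nitrogen with one hydrogen of its own is double-bonded to C3. The third group is N7, singly bonded to C3, and N7 bears the hydrogen H7 and a terminal amino group. The drawing shows no ring and no formal charge. One molecule gives two here, the products being `C[CH:5](C)C` and `N=[C:3]=[N:7]N`. By its class are meant the steps of two public data sets, computed anew, that share its pattern of bonds formed, broken and changed in order between the same elements.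

The reacting atoms are H7, N7, C3 and C5, and four bonds among them change. Two bonds break: N7-H7 and C5-C3. One bond forms: C5-H7. N7-C3 rises to a double bond. At the saddle point these four reacting atoms form a ring of four atoms. The imine nitrogen, the amino group and the three methyl groups are spectators as drawn, each with the same neighbours on both sides of the arrow.

What is new in the products is this. C5 now bears the former H7 in place of C3, which makes the first product isobutane. C3 now stands between two double bonds, one to the imine nitrogen and one to N7, and N7 bears the amino group and no hydrogen.

Barriers from the minimum at the reactant end of the path, in electronic energy, in the gas phase, on geometries optimised at B3LYP-D3(BJ)/def2-SVP.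

The barrier of this step: 98.0 kcal/mol at M06-2X/def2-TZVP; 99.0 kcal/mol at ωB97M-V/def2-TZVP; the move, +1.0 kcal/mol.

Eight of ten of the 175 steps of its class computed alike show a move between -2.0 kcal/mol and +0.7 kcal/mol, with a median of -0.5 kcal/mol: this step lies over the upper end of that span.

The class's median move, -0.5 kcal/mol, is small: what counts on a next step of this class computed alike is the allowance: the barrier at M06-2X/def2-TZVP with the median added came within 1.5 kcal/mol of the barrier at ωB97M-V/def2-TZVP in eight of ten or more of these steps.

For this step too the sum came within the allowance: 97.5 kcal/mol, 1.5 kcal/mol from its barrier at ωB97M-V/def2-TZVP; the allowance is the longer of the span's two sides, so a step beyond the span's nearer end can still lie within the allowance; with nothing added the two barriers lie 1.0 kcal/mol apart; this step is itself among the 175 steps counted.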